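Start with the drawing: `Cl[C:4]1=[CH:6]C[CH:5]=[CH:8]1.C1CC([CH:1]=[O:9])C1>>Cl[C:4]1=[CH:8][C@@H:5]2C[C@H:6]1[O:9][C@@H:1]2C1CCC1`. The diene `Cl[C:4]1=[CH:6]C[CH:5]=[CH:8]1` carries chlorine on C4, and the aldehyde `[O:9]=[CH:1]C1CCC1` has a cyclobutyl ring bound straight to C1. The other member uses the aldehyde `CC(=O)OC[CH:1]=[O:9]`, where C1 carries a methylene with an ester oxygen on it, the acetoxymethyl group. Nothing else differs between the two reactions. Two bonds form, C5-C1 and C6-O9. In the drawn product C8-C4 rises to a double bond, and C4-C6, C5-C8 and C1-O9 each drop to a single bond. The varied group sits directly on C1, an atom that gains a bond.

From these structures the forecaster reasoned that the ester would pull density away from C1 through the single methylene. It reasoned that this should make C1 a better acceptor for C5. The forecaster expected the cyclobutyl ring to donate mildly and to press against the diene, and both effects should raise the barrier. The forecaster concluded that the acetoxymethyl member would have the lower barrier, and it guessed a size for the gap.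

Unless something else is named, barriers are counted from the separated molecules and given in electronic energy, in the gas phase, at ωB97M-V/def2-TZVP//B3LYP-D3(BJ)/def2-SVP. On the order of the two members: the blind forecast that the acetoxymethyl member would have the lower barrier holds: the barrier in electronic energy above the separated molecules at ωB97M-V/def2-TZVP//B3LYP-D3(BJ)/def2-SVP in the gas phase for the acetoxymethyl member, 19.6 kcal/mol, is lower than that for the cyclobutyl member, 20.9 kcal/mol. The blind forecast of 2.0 kcal/mol for the gap by which the acetoxymethyl member would lie below the other, both barriers taken in electronic energy above the separated molecules at ωB97M-V/def2-TZVP//B3LYP-D3(BJ)/def2-SVP in the gas phase, came out 0.7 kcal/mol too large, which counts as a hit. Going from one member to the other, the barrier in electronic energy above the separated molecules at ωB97M-V/def2-TZVP//B3LYP-D3(BJ)/def2-SVP in the gas phase of the cyclobutyl member lies 1.3 kcal/mol above that of the acetoxymethyl member.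

Now the transition states. The cyclobutyl member's has the reacting atoms in a ring of six atoms, endo with the cyclobutyl group as reference. The acetoxymethyl member's has a ring of six reacting atoms, endo with the acetoxymethyl group as reference. The bond to look at is C5-C1, on the carbon that carries the group, and then C6-O9. Bond orders are Wiberg bond orders in the IAO basis and charges are IAO charges, at B3LYP-D3(BJ)/def2-SVP. For these forming bonds and the atoms they join, the two members are about the same in the mean share of their change in bond order that the two forming bonds have made, the charge on C5, the charge on C6, the charge on C1, the charge on O9 and the synchronicity, all at the transition state. The transition state is central in both members.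

The step ends at the products `ClC1=C[C@@H]2C[C@H]1O[C@@H]2C1CCC1` and `CC(=O)OC[C@@H]1O[C@H]2C[C@@H]1C=C2Cl`. For these two, the reaction energy in electronic energy between the separate, relaxed molecules of the two sides at ωB97M-V/def2-TZVP//B3LYP-D3(BJ)/def2-SVP in the gas phase for the cyclobutyl member, -12.4 kcal/mol, is higher than that for the acetoxymethyl member, -14.3 kcal/mol. Last, the two barriers once more: the barrier in electronic energy above the separated molecules at B3LYP-D3(BJ)/def2-SVP in the gas phase for the cyclobutyl member, 17.5 kcal/mol, is higher than that for the acetoxymethyl member, 15.7 kcal/mol.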